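What the forecaster could see was the drawing: two partners and the bonds that change. What it could see nowhere was a computed number. Here is the step as drawn: `CCc1c(c(C#N)c([nH][c:6]1[O-:7])=O)C.Fc1ccc([CH2:8][Br:1])cc1>>c1(F)ccc(cc1)[CH2:8][O:7][c:6]1[nH]c(=O)c(C#N)c(c1CC)C.[Br-:1]`. The substrate is a six-membered ring that carries a ring nitrogen with its hydrogen, a ring carbonyl, a cyano group, a methyl group and an ethyl group. O7 sits on ring carbon C6, next to the ring nitrogen, and bears the negative charge. In the fluorobenzyl bromide, C8 is a methylene carbon between the fluorinated ring and Br1. O7-C8 forms and C8-Br1 breaks. As drawn, the step is a substitution of halide by an aryloxide.

The forecaster reasoned that the negative charge on O7 would spread through the ring into the ring carbonyl and the cyano group. It thought this would make O7 a weak nucleophile, so the barrier should be clearly larger than for a hard oxygen anion. The forecaster expected the ring beside C8 to help the five-coordinate arrangement at that carbon. Bromide was expected to be a good leaving group. The forecaster argued that part of the attraction between the two partners would have to be given up at the saddle point. The forecaster reasoned from these points to a single figure for the barrier. For the geometry, the forecaster reasoned that a weak nucleophile and a stabilised anion would make both partial bonds long at once. C8-Br1 should be clearly stretched, and O7-C8 should remain long. The forecaster assumed that the benzylic carbon would tolerate this.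

OrbMol v2 (a neural network potential) gave both geometries and energies. Barriers count from the complex of the two partners, as gas-phase electronic energy, if nothing else is said. Take the height of the step. The calculation arrives at a 24.3 kcal/mol barrier. The blind forecast of 15.0 kcal/mol for the barrier lay 9.3 kcal/mol too low. The path was traced from a single starting conformer.

Now the structure at the transition state. Charges and Wiberg bond orders stem from GFN2-xTB. As for charge, the substrate has given up charge at the transition state, and the fluorobenzyl bromide has taken up charge at the saddle point. On the oxygen side, the optimised structures have an O7-C8 separation of 1.90 Å at the transition state and O7-C8 at 1.46 Å at the product end of the path. The blind forecast of 2.00 Å for O7-C8 at the saddle came out 0.10 Å too long. The bond orders on this side are an O7-C8 bond order of 0.41 and a C6-O7 bond order of 1.30. At the bromine, the computed structure shows a C8-Br1 bond order of 0.35. The lengths for this bond are C8-Br1 at 1.98 Å at the reactant end and C8-Br1 at 2.66 Å at the saddle. The forecast of 2.40 Å for C8-Br1 lay 0.26 Å too short. The potential imitates ωB97M-V with def2-TZVPD.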